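`CCC(=O)c1cc[c:9]([O:6]/[C:5](C(F)(F)F)=[N:2]/C)cc1`

A: Start with the ring carbon C9. It belongs to a benzene ring, and para to it the ring carries a propanoyl group. On C9 sits O6, and O6 is joined to C5. C5 bears a trifluoromethyl group and a double bond to N2, and N2 carries a methyl group.

B: And the other side of the arrow?

A: The whole step runs `CCC(=O)c1cc[c:9]([O:6]/[C:5](C(F)(F)F)=[N:2]/C)cc1>>CCC(=O)c1cc[c:9]([N:2](C)[C:5](C(F)(F)F)=[O:6])cc1` On the right, C9 carries N2, and N2 still has its methyl group. C5 still has its trifluoromethyl group and now carries O6 as a carbonyl oxygen.

B: Which bonds must change, then?

A: C9-N2 forms and C9-O6 breaks. As drawn, O6-C5 rises to a double bond and C5-N2 drops to a single bond. On the left, N2 has two bonds to C5 and one to the methyl carbon; on the right it has three single bonds, to C9, C5 and the methyl carbon. O6 goes from two single bonds, to C9 and C5, to one double bond to C5.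

B: What do we call that?

A: The step drawn here, read from left to right, is a Chapman rearrangement.

B: The propanoyl group on the ring and the trifluoromethyl group on C5 are drawn alike on both sides, and one molecule stands on each side of the arrow. On what basis do we count energies?

A: The level is B3LYP-D3(BJ)/def2-SVP in the gas phase and the energies are given in electronic energy, unless something else is named; a barrier is counted from the minimum at the reactant end of the path.

B: And bond orders?

A: By bond order is meant the Wiberg bond order in the IAO basis, by charge the IAO charge.

B: Where do C9-N2 and C9-O6 stand on the climb?

A: In the calculation, at 27% of the stretch of the path in which the bonds change the electronic energy at B3LYP-D3(BJ)/def2-SVP in the gas phase is 32.9 kcal/mol above the minimum at the reactant end of the path, with C9-N2 at 2.04 Å (bond order 0.20), C9-O6 at 1.54 Å (0.81).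

B: Where does the transition state lie?

A: Along the path, the transition state lies at 48% of the stretch of the path in which the bonds change. Judged by how far the bond changes have come, the transition state is central.

B: How high is it?

A: The calculation gives a barrier in electronic energy above the minimum at the reactant end of the path at B3LYP-D3(BJ)/def2-SVP in the gas phase that comes to 41.6 kcal/mol. Beside it stands a barrier in electronic energy above the minimum at the reactant end of the path at ωB97M-V/def2-TZVP//B3LYP-D3(BJ)/def2-SVP in the gas phase that comes to 42.0 kcal/mol. The path has a single stage.

B: Then C9-N2 and C9-O6 on the other side of the transition state?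

A: In the computed path, at 96% of the stretch of the path in which the bonds change the electronic energy at B3LYP-D3(BJ)/def2-SVP in the gas phase is 5.0 kcal/mol above the minimum at the reactant end of the path, with C9-N2 at 1.51 Å (bond order 0.93), C9-O6 at 2.22 Å (0.05). At 96% of that stretch the path is not yet at its end: the energy there lies 23.9 kcal/mol above the minimum at the product end of the path. The step comes with a -18.9 kcal/mol reaction energy in electronic energy between the minima at the two ends of the path at B3LYP-D3(BJ)/def2-SVP in the gas phase.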